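Question: which way round can `C#[N+][S-]` add across the double bond of `CC(C)=Cc1c(F)c(F)c(F)c(F)c1F`, and how do the two orientations compare at their transition states?

Start with the groups on the reacting atoms. In `[CH:7]#[N+:9][S-:1]` the chain runs from C7 through N9 to S1. C7 bears one hydrogen, N9 carries the formal positive charge, S1 carries the formal negative charge, and S1 has no substituent. In `C[C:5](C)=[CH:8]c1c(F)c(F)c(F)c(F)c1F` the double bond joins C5 and C8. C5 bears two methyl groups, while C8 bears one hydrogen and the pentafluorophenyl group.

The ends of the chain, C7 and S1, must each find one alkene carbon, and that leaves a fork with two paths. On the path named methyl-bearing carbon at sulfur, C7-C8 forms and S1-C5 forms, giving `C[C:5]1(C)[S:1][N:9]=[CH:7][C@@H:8]1c1c(F)c(F)c(F)c(F)c1F`. On the path named methyl-bearing carbon at carbon, C7-C5 forms and S1-C8 forms, giving `C[C:5]1(C)[CH:7]=[N:9][S:1][C@@H:8]1c1c(F)c(F)c(F)c(F)c1F`. Each product is a five-membered ring of sulfur, nitrogen and three carbons. On either path the alkene bond between C5 and C8 drops to a single bond. C7-N9 is drawn as a triple bond in the starting molecule and as a double bond in both products.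

The forecaster reasoned that S1 would be the soft, electron-rich end with the larger share of the occupied frontier orbital. It thought that the pentafluorophenyl group would pull density from C8 and leave C5 with the larger coefficient in the empty frontier orbital. The forecaster argued that S1 should therefore bond to C5 and C7 to C8. It also reasoned that a bond from C7 to C5 would force the two methyl groups against the dipole at short range. A sulfur-carbon bond was thought to be longer and to tolerate those methyl groups far better. The forecaster expected that the methyl-bearing carbon at sulfur path would have the lower barrier.

What follows is electronic energy at ωB97M-V/def2-TZVP on geometries from B3LYP-D3(BJ)/def2-SVP in the gas phase wherever nothing else is named, with each barrier counted from the separated molecules. The blind forecast that the methyl-bearing carbon at sulfur path would have the lower barrier does not hold: the barrier in electronic energy above the separated molecules at ωB97M-V/def2-TZVP//B3LYP-D3(BJ)/def2-SVP in the gas phase on the methyl-bearing carbon at carbon path, 11.8 kcal/mol, and that on the methyl-bearing carbon at sulfur path, 11.6 kcal/mol, are about the same.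

Next comes the spacing of the two paths: the barrier in electronic energy above the separated molecules at ωB97M-V/def2-TZVP//B3LYP-D3(BJ)/def2-SVP in the gas phase of the methyl-bearing carbon at sulfur path and that of the methyl-bearing carbon at carbon path lie 0.2 kcal/mol apart, which counts as about the same. For the two orientations at the fork, the methyl-bearing carbon at sulfur path and the methyl-bearing carbon at carbon path lie too close to name a winner.

The next question is what the two transition states look like from inside. Bond orders are Wiberg bond orders in the IAO basis and charges are IAO charges, at B3LYP-D3(BJ)/def2-SVP. On their place along the path, the transition state is early in both paths. Both paths have C7 and S1 as the bonding ends of the chain. Set across the fork, the two paths are about the same in the mean share of their change in bond order that the two forming bonds have made, the charge on C7 and the charge on S1, all at the transition state.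

Where can the two paths still be told apart? Two places remain to inspect: the balance of the two new bonds and the charges on the alkene carbons.

Begin with the balance on the methyl-bearing carbon at sulfur path, whose new bonds are C7-C8 and S1-C5. C7-C8 and S1-C5 are about equally far along at the transition state of the methyl-bearing carbon at sulfur path. The measure that spans both paths is the synchronicity, and here the synchronicity at the transition state of the methyl-bearing carbon at carbon path, 0.85, is smaller than that at the transition state of the methyl-bearing carbon at sulfur path, 0.93.

Now the alkene carbons. On the methyl-bearing carbon at sulfur path, C5 meets S1 and C8 meets C7. The optimised structure of this path has a charge of 0.07 e on C5 at the transition state of the methyl-bearing carbon at sulfur path, beside a charge of -0.19 e on C8. On the methyl-bearing carbon at carbon path, C5 meets C7 and C8 meets S1. Its optimised structure has a charge of 0.03 e on C5 at the transition state of the methyl-bearing carbon at carbon path, beside a charge of -0.15 e on C8.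

The two products are isomers, each made from the same two molecules. For the overall step, the reaction energy in electronic energy between the separate, relaxed molecules of the two sides at ωB97M-V/def2-TZVP//B3LYP-D3(BJ)/def2-SVP in the gas phase on the methyl-bearing carbon at carbon path, -49.0 kcal/mol, and that on the methyl-bearing carbon at sulfur path, -49.6 kcal/mol, are about the same.

One further comparison takes the barriers from the method that supplied the geometries: the barrier in electronic energy above the separated molecules at B3LYP-D3(BJ)/def2-SVP in the gas phase on the methyl-bearing carbon at carbon path, 5.6 kcal/mol, and that on the methyl-bearing carbon at sulfur path, 6.0 kcal/mol, are about the same.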